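Start with what the drawings alone allow. The first partner, `C[Si](C)(C)[CH:9]=[N+:5]=[N-:1]`, carries a trimethylsilyl group and one hydrogen on C9; C9 is joined to N5, which bears the formal positive charge, and N5 is joined to the terminal N1, which bears the formal negative charge. The second partner, `N#C[C:6]#[C:8]C#N`, is an alkyne whose two carbons, C6 and C8, each hold a cyano group. The drawing gives nothing to tell C6 from C8 until the other molecule is set beside it. In the product, `C[Si](C)(C)[C@H:9]1[N:5]=[N:1][C:8](C#N)=[C:6]1C#N`, C9 is attached to C6 and N1 to C8, and a five-membered ring results in which the silyl group still sits on C9.

Which bonds have to change, then? C9-C6 forms and N1-C8 forms. C9-N5 drops to a single bond, and C6-C8, drawn triple in the alkyne, is drawn double in the product. The reacting atoms C9, N5, N1, C8 and C6 make up a ring of five atoms at the transition state.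

The drawings leave several things open. How high is the barrier? Where on the path does the transition state lie? Do the two new bonds change together or one after the other? Each of these needs a number, and a number needs its conventions stated. The conventions are these: the level is B3LYP-D3(BJ)/def2-SVP in the gas phase and the energies are given in electronic energy, unless something else is named; a barrier is counted from the complex of the two partners. A measure of bonding is needed as well, and by bond order is meant the Wiberg bond order in the IAO basis.

Now walk the path from the reactant end. The things to look at near the start of the stretch are the two gaps that must close, carbon to carbon and nitrogen to carbon, and the energy that goes with them. In the calculation, 4% into the stretch of the path in which the bonds change, the electronic energy at B3LYP-D3(BJ)/def2-SVP in the gas phase stands at 5.9 kcal/mol above the complex of the two partners; C9-C6 is 2.60 Å long (bond order 0.10), N1-C8 is 2.68 Å long (0.07).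

The next thing to know is the top of the climb. The saddle point stands for an 11.1 kcal/mol barrier in electronic energy above the complex of the two partners at B3LYP-D3(BJ)/def2-SVP in the gas phase. Does that figure depend on the method that produced the geometry? A second energy evaluation on the same geometry yields an 11.3 kcal/mol barrier in electronic energy above the complex of the two partners at ωB97M-V/def2-TZVP//B3LYP-D3(BJ)/def2-SVP in the gas phase.

How far along has the molecule come at that top? On the computed path, the transition state lies at 33% of the stretch of the path in which the bonds change.

Then the product end. What matters there is whether the two contacts have the lengths and bond orders of ordinary ring bonds, and where the energy stands. The computed path answers that 97% into the stretch of the path in which the bonds change, the electronic energy at B3LYP-D3(BJ)/def2-SVP in the gas phase stands at 37.0 kcal/mol below the complex of the two partners; C9-C6 is 1.51 Å long (bond order 1.03), N1-C8 is 1.50 Å long (1.06).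

One question remains: the sequence of the two new bonds. Followed over the whole stretch, along the path C9-C6 changes before N1-C8.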